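Two bonds break in `CCC[C@H:5]1[CH2:2][C:8](=O)[O:4]1>>CCC[CH:5]=[CH2:2].O=[C:8]=[O:4]`: C2-C8 and C5-O4. As drawn, from left to right, this step is a loss of carbon dioxide from a beta-lactone ([2+2] cycloreversion to an alkene). The reactant, `CCC[C@H:5]1[CH2:2][C:8](=O)[O:4]1`, is a lactone whose four-membered ring holds three carbons and one oxygen. Within that ring, C5 is joined to C2 and O4, and C8 is joined to C2 and O4. C5 carries a propyl chain and one hydrogen and is a stereocentre as drawn. C2 is a methylene carbon with two hydrogens. C8 carries a carbonyl oxygen outside the ring and has no hydrogen. The product side has two separate molecules. One is a five-carbon alkene, `[CH2:2]=[CH:5]CCC`, with C2 as its methylene end and C5 as its substituted end; C2-C5 rises to a double bond. The other is carbon dioxide, `O=[C:8]=[O:4]`, in which C8 is bonded to O4 and to the carbonyl oxygen of the lactone; O4-C8 rises to a double bond. The comparison is of electronic energies in the gas phase; a reaction energy is the difference between the separate, relaxed molecules of the two sides; one set of geometries, optimised at B3LYP-D3(BJ)/def2-SVP, serves both levels. For this step the calculation gives a reaction energy of -9.7 kcal/mol at B3LYP/def2-SVP and of -6.9 kcal/mol at B3LYP-D3(BJ)/def2-SVP, a shift of +2.8 kcal/mol. Within the class, over 172 counted steps, the shift has its median at +4.2 kcal/mol; +3.4 kcal/mol to +4.8 kcal/mol holds eight of ten; this step, one of those counted, lies under that span. As to a further step of the class, add 4.2 kcal/mol to the value at B3LYP/def2-SVP, and the result estimates that step's reaction energy at B3LYP-D3(BJ)/def2-SVP, with a margin of 0.8 kcal/mol, as far as that span reaches from the median; what the margin covers is the shift's spread among the counted steps, not the error of either level. Applied to this step, the rule turns -9.7 kcal/mol into -5.5 kcal/mol (plus 4.2 kcal/mol), against -6.9 kcal/mol at B3LYP-D3(BJ)/def2-SVP; the difference, 1.4 kcal/mol, is outside the margin.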